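Notes to self on this cycloaddition. Read the partners as drawn: `C/[N+:4]([O-:3])=[CH:6]/c1ccccc1Cl` and `FC[C:7]#[CH:9]`. In the first, O3 is bare: it is bonded to N4 and carries the formal negative charge. N4 holds the formal positive charge, a methyl group and a double bond to C6. C6 has one hydrogen and the aryl ring, and that ring has its chlorine on the position next to the point of attachment. In the second, the triple bond runs between C7 and C9. C9 ends in hydrogen, and C7 bears the fluoromethyl group. So the ends that can join are O3 and C6 on one side, C7 and C9 on the other, and the chain O3, N4, C6 plus the two alkyne carbons makes a five-membered ring.

That pairing can go two ways. Path one, substituted carbon at oxygen, is `C/[N+:4]([O-:3])=[CH:6]/c1ccccc1Cl.FC[C:7]#[CH:9]>>C[N:4]1[O:3][C:7](CF)=[CH:9][C@@H:6]1c1ccccc1Cl`: C6-C9 forms and O3-C7 forms. Its ring is `CN1OC(CF)=C[C@@H]1c1ccccc1Cl`. Path two, substituted carbon at carbon, is `C/[N+:4]([O-:3])=[CH:6]/c1ccccc1Cl.FC[C:7]#[CH:9]>>C[N:4]1[O:3][CH:9]=[C:7](CF)[C@@H:6]1c1ccccc1Cl`: C6-C7 forms and O3-C9 forms. Its ring is `C[N:4]1[O:3][CH:9]=[C:7](CF)[C@@H:6]1c1ccccc1Cl`. C6-N4 drops to a single bond on both paths, and each ring keeps one carbon-carbon double bond where the triple bond stood. In the first ring, C7 is bonded to O3. In the second, C7 is bonded to C6, the carbon with the aryl ring, and C9 is bonded to O3.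

From the structures alone, one would expect two effects to point the same way. The forecaster reasoned that C7 would approach the unencumbered O3 and leave C9 to meet C6. The forecaster argued that path two would force the fluoromethyl group and the ortho-chlorinated ring into the same region of the forming ring. The forecaster thought that the fluoromethyl group would polarize the alkyne only weakly, and that the nitrone oxygen would then bond to the substituted alkyne carbon. That carbon should better accommodate the partial positive charge as oxygen adds. The forecaster expected that path one would have the lower barrier. The forecaster judged that the fluoromethyl group was small and the bias weak, and it guessed a figure for the gap from that.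

What follows is electronic energy at ωB97M-V/def2-TZVP on geometries from B3LYP-D3(BJ)/def2-SVP in the gas phase, with each barrier counted from the separated molecules, wherever nothing else is named. On the orientation, the blind forecast that the substituted carbon at oxygen path would have the lower barrier holds: the barrier in electronic energy above the separated molecules at ωB97M-V/def2-TZVP//B3LYP-D3(BJ)/def2-SVP in the gas phase on the substituted carbon at oxygen path, 11.2 kcal/mol, is lower than that on the substituted carbon at carbon path, 12.7 kcal/mol. The blind forecast of 2.0 kcal/mol for the gap by which the substituted carbon at oxygen path would lie below the other, both barriers taken in electronic energy above the separated molecules at ωB97M-V/def2-TZVP//B3LYP-D3(BJ)/def2-SVP in the gas phase, came out 0.5 kcal/mol too large, which counts as a hit.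

Now the saddle points themselves. At each transition state the reacting atoms form a ring of five atoms. The optimised structure on path one shows lengths of 2.14 Å for C6-C9 and 2.11 Å for O3-C7 at the transition state of the substituted carbon at oxygen path. Path two shows lengths of 2.28 Å for C6-C7 and 1.99 Å for O3-C9 at the transition state of the substituted carbon at carbon path. Note which atoms are paired: the carbon-carbon contact is C6-C9 on path one and C6-C7 on path two, and C7 is the atom with the fluoromethyl group.

By bond order is meant the Wiberg bond order in the IAO basis, at B3LYP-D3(BJ)/def2-SVP. With that measure, O3-C9 and C6-C7 are about equally far along at the transition state of the substituted carbon at carbon path. Placing both saddle points on their paths, the transition state is early in both paths. The two paths are about the same in the mean share of their change in bond order that the two forming bonds have made and the synchronicity, all at the transition state.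

Back to the common zero for the gap. The barrier in electronic energy above the separated molecules at ωB97M-V/def2-TZVP//B3LYP-D3(BJ)/def2-SVP in the gas phase of the substituted carbon at carbon path lies 1.5 kcal/mol above that of the substituted carbon at oxygen path. The substituted carbon at oxygen path is favoured over the substituted carbon at carbon path, of the paths computed.

Now the two rings at the far end of each path. The reaction energy in electronic energy between the separate, relaxed molecules of the two sides at ωB97M-V/def2-TZVP//B3LYP-D3(BJ)/def2-SVP in the gas phase on the substituted carbon at oxygen path, -50.3 kcal/mol, is lower than that on the substituted carbon at carbon path, -49.2 kcal/mol.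

A last pair of barriers, from the method behind the geometries: the barrier in electronic energy above the separated molecules at B3LYP-D3(BJ)/def2-SVP in the gas phase on the substituted carbon at oxygen path, 7.3 kcal/mol, and that on the substituted carbon at carbon path, 8.2 kcal/mol, are about the same.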